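The bonds to be made and broken can be read off the labels of the reaction as drawn: `O=[S@:1]1[O:4][CH2:3][CH:9]=[CH:6][C@H:5]1C1CC1>>O=[S:1]=[O:4].C1CC1/[CH:5]=[CH:6]/[CH:9]=[CH2:3]`. The step drawn here, read from left to right, is a retro-hetero-Diels-Alder loss of sulfur dioxide from a sultine to a diene.

On the left stands one molecule, the sultine, a six-membered ring that runs S1, O4, C3, C9, C6, C5 and back to S1. Two ring bonds break: C5-S1 and C3-O4. On the right stand two molecules. One is sulfur dioxide, built from S1, O4 and the oxygen that is double-bonded to S1 outside the ring in the sultine. The other is the open-chain diene, whose four-carbon backbone runs C5, C6, C9, C3. No two atoms that were apart on the left are joined on the right. What is new on the product side is double bonds between atoms already linked: C5-C6, C9-C3 and O4-S1 each rise to a double bond. C6-C9, the one carbon-carbon double bond of the ring, drops to a single bond. C5 carries a hydrogen and a cyclopropyl group, and C3 is a methylene that becomes the open end of the diene. C5 and S1 are drawn as stereocentres in the sultine, and the new C5-C6 double bond is drawn trans, with the cyclopropyl group across from C9.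

Both levels are run on one set of geometries, from B3LYP-D3(BJ)/def2-SVP; reaction energies are differences between the separate, relaxed molecules of the two sides; the energies are electronic, in the gas phase. This step's reaction energy is 13.6 kcal/mol at B3LYP-D3(BJ)/def2-SVP and 7.9 kcal/mol at ωB97M-V/def2-TZVP: the reaction energy shifts by -5.7 kcal/mol. For this class (326 counted steps), the same change of level shifts the reaction energy by -5.8 kcal/mol in the median, by -6.9 kcal/mol to -4.1 kcal/mol in eight of ten; this step, one of those counted, lies inside that span. For a further step of this class, the reaction energy at ωB97M-V/def2-TZVP is estimated as the one at B3LYP-D3(BJ)/def2-SVP less 5.8 kcal/mol, usually to within 1.7 kcal/mol, that span's farthest reach from its median; such a margin covers the move from one level to the other and says nothing of the error left at the second. Worked on this step, 13.6 kcal/mol less 5.8 kcal/mol makes 7.8 kcal/mol; at ωB97M-V/def2-TZVP the calculation gives 7.9 kcal/mol; the two values lie 0.1 kcal/mol apart, inside the margin.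

How often such an estimate holds was counted on some computed cases of the class; for further cases it may hold less often.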